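`CC(=O)[C:1]#[N+:2][O-:8].C/[CH:7]=[CH:5]/C`

Acetyl on C1, one methyl group each on C5 and C7: that is what sits at the reacting atoms in `CC(=O)[C:1]#[N+:2][O-:8].C/[CH:7]=[CH:5]/C>>CC(=O)[C:1]1=[N:2][O:8][C@H:5](C)[C@H:7]1C`. As drawn, from left to right, this step is a 1,3-dipolar cycloaddition of a nitrile oxide to an alkene.

Take the nitrile oxide, `CC(=O)[C:1]#[N+:2][O-:8]`. Its chain runs from the acetyl carbonyl carbon to C1, then N2, then O8. C1 has two neighbours, the acetyl carbon on one side and N2 on the other, and it is triple-bonded to N2. N2 carries the formal plus charge and O8 the formal minus charge, and O8 is bonded to N2 alone. The acetyl group is the one substituent of this molecule: a carbonyl with a methyl group, attached to C1 through its carbonyl carbon. That carbonyl stays out of the bond changes.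

The alkene, `C/[CH:7]=[CH:5]/C`, is drawn trans. C7 and C5 are joined by the double bond, each bears one hydrogen and one methyl group, and the two methyl groups lie on opposite sides of that double bond. Both alkene carbons carry the same substituents, so only the labels tell them apart in the reaction as drawn.

Two bonds form: C1-C7 joins the nitrile oxide carbon to one alkene carbon, and O8-C5 joins the oxygen to the other. C7-C5 drops to a single bond. C1-N2 drops to a double bond.

The product, `CC(=O)[C:1]1=[N:2][O:8][C@H:5](C)[C@H:7]1C`, is uncharged and has a new ring of five atoms: C1, N2, O8, C5 and C7. The acetyl group stays on C1, and C5 and C7 are now drawn as stereocentres.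

Counted from the separated molecules; in this class two molecules meet at the saddle point; all at B3LYP-D3(BJ)/def2-SVP in the gas phase, the geometries and harmonic frequencies too. Added here is the change in zero-point energy, the energy that a molecule's vibrations keep even at absolute zero. The barrier goes from 5.3 kcal/mol in electronic energy to 6.0 kcal/mol with zero-point energy: by +0.7 kcal/mol. In the 1,460 reactions counted for this class the median correction is +0.8 kcal/mol, four in five from +0.2 kcal/mol to +1.2 kcal/mol. Among these reactions a correction of +0.8 kcal/mol brought the electronic barrier to the one with zero-point energy, within a margin of 0.6 kcal/mol, in at least four cases in five. Here: 5.3 kcal/mol plus 0.8 kcal/mol makes 6.1 kcal/mol, against 6.0 kcal/mol computed: 0.1 kcal/mol apart, inside the margin.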